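`C[C:10](Br)=[CH2:2].Fc1c(F)c(F)c([C:3](=[O:5])[O:8][OH:9])c(F)c1F`

Bromine and a methyl group sit on C10 of the alkene, and C2 beside it is a bare methylene end. In the peracid, O9 carries H9 and is joined to O8, which sits on the carbonyl carbon C3 of a ring with five fluorines. The step as drawn is `C[C:10](Br)=[CH2:2].Fc1c(F)c(F)c([C:3](=[O:5])[O:8][OH:9])c(F)c1F>>C[C@@:10]1(Br)[CH2:2][O:9]1.Fc1c(F)c(F)c([C:3]([OH:5])=[O:8])c(F)c1F`. The step drawn here, read from left to right, is an epoxidation of an alkene by a peracid (the Prilezhaev reaction). Which bonds must change? C2-O9 and C10-O9 form, H9-O5 forms, and O9-H9 and O9-O8 break.

What could the structures alone lead one to expect of the energies? From the structures one would expect the five fluorines to pull density from the carbonyl and to make O9 eager to accept electrons from the alkene, which should lower the barrier. The forecaster reasoned that the bromine on C10 would partly offset the weak donation of the methyl group. The forecaster concluded that the barrier would lie below that of an unactivated peracid with a plain alkene. The forecaster expected a strongly exothermic step because a weak oxygen-oxygen bond and a carbon-carbon pi bond would be traded for two strong carbon-oxygen bonds.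

A sceptic first asks what any energy here refers to: unless something else is named, an energy here is an electronic energy at ωB97M-V/def2-TZVP on geometries from B3LYP-D3(BJ)/def2-SVP in the gas phase, and a barrier is counted from the separated molecules. How high, then, is the saddle point? The calculation places it at a 22.8 kcal/mol barrier in electronic energy above the separated molecules at ωB97M-V/def2-TZVP//B3LYP-D3(BJ)/def2-SVP in the gas phase. The blind forecast of 15.0 kcal/mol for the barrier in electronic energy above the separated molecules at ωB97M-V/def2-TZVP//B3LYP-D3(BJ)/def2-SVP in the gas phase was 7.8 kcal/mol too low.

Does that number survive a change of zero? The two partners also form a complex, and the count can start there. That start yields a 27.0 kcal/mol barrier in electronic energy above the complex of the two partners at ωB97M-V/def2-TZVP//B3LYP-D3(BJ)/def2-SVP in the gas phase. How far apart do the two zeros lie? Counted from the complex of the two partners the barrier in electronic energy at B3LYP-D3(BJ)/def2-SVP in the gas phase is 6.4 kcal/mol higher than counted from the separated molecules. The depth of the complex is no sharp number here: in a double-zeta basis close partners borrow each other's basis functions, and that lowers both the complex and the transition state by a few kcal/mol against the separated molecules.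

What happens when the geometries stay and the method changes? With the saddle point and the minima on both sides kept as optimised at B3LYP-D3(BJ)/def2-SVP, the barrier in electronic energy above the separated molecules in the gas phase comes to 11.9 kcal/mol at B3LYP-D3(BJ)/def2-SVP, 12.4 kcal/mol at B3LYP-D3(BJ)/def2-TZVP, 25.5 kcal/mol at M06-2X/6-31G(d), 22.3 kcal/mol at ωB97X-D/def2-TZVP and 22.8 kcal/mol at ωB97M-V/def2-TZVP. Each shift can be taken against the level of the geometries. In electronic energy in the gas phase, the change from B3LYP-D3(BJ)/def2-SVP to B3LYP-D3(BJ)/def2-TZVP//B3LYP-D3(BJ)/def2-SVP moves the barrier, counted from the separated molecules, by 0.5 kcal/mol, which counts as about the same. In electronic energy in the gas phase, the change from B3LYP-D3(BJ)/def2-SVP to ωB97X-D/def2-TZVP//B3LYP-D3(BJ)/def2-SVP raises the barrier, counted from the separated molecules, by 10.4 kcal/mol. In electronic energy in the gas phase, the change from B3LYP-D3(BJ)/def2-SVP to M06-2X/6-31G(d)//B3LYP-D3(BJ)/def2-SVP raises the barrier, counted from the separated molecules, by 13.6 kcal/mol.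

Does a continuum medium move the barrier? Acetonitrile comes first. Going from the gas phase to a conductor-like polarizable continuum model of acetonitrile at B3LYP-D3(BJ)/def2-SVP, in electronic energy, lowers the barrier, counted from the separated molecules, by 2.3 kcal/mol. Going from the gas phase to the SMD (solvation model based on density) continuum model of acetonitrile at B3LYP-D3(BJ)/def2-SVP, in electronic energy, lowers the barrier, counted from the separated molecules, by 1.7 kcal/mol. Toluene comes next. Going from the gas phase to a conductor-like polarizable continuum model of toluene at B3LYP-D3(BJ)/def2-SVP, in electronic energy, lowers the barrier, counted from the separated molecules, by 1.1 kcal/mol. Going from the gas phase to the SMD (solvation model based on density) continuum model of toluene at B3LYP-D3(BJ)/def2-SVP, in electronic energy, moves the barrier, counted from the separated molecules, by 0.7 kcal/mol, which counts as about the same.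

Where does the step lead? The path delivers a -55.7 kcal/mol reaction energy in electronic energy between the minima at the two ends of the path at ωB97M-V/def2-TZVP//B3LYP-D3(BJ)/def2-SVP in the gas phase. The geometry level returns a -55.7 kcal/mol reaction energy in electronic energy between the minima at the two ends of the path at B3LYP-D3(BJ)/def2-SVP in the gas phase. The two sides show a -51.4 kcal/mol reaction energy in electronic energy between the separate, relaxed molecules of the two sides at ωB97M-V/def2-TZVP//B3LYP-D3(BJ)/def2-SVP in the gas phase. The blind forecast of -52.0 kcal/mol for the reaction energy in electronic energy between the separate, relaxed molecules of the two sides at ωB97M-V/def2-TZVP//B3LYP-D3(BJ)/def2-SVP in the gas phase was 0.6 kcal/mol too low, which counts as a hit.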